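What has to happen to the bonds in `C=[C:5]1[O:4][C:1](=O)[C@@:2]1(C)c1ccncc1>>C=[C:5]=[C:2](C)c1ccncc1.O=[C:1]=[O:4]`?

The step drawn here, read from left to right, is a loss of carbon dioxide from a 4-alkylidene beta-lactone to an allene.

Two bonds break, C2-C1 and O4-C5, and no bond forms between atoms that were unbonded in the reactant. Look at the labelled reactant, `C=[C:5]1[O:4][C:1](=O)[C@@:2]1(C)c1ccncc1`: its four-membered ring runs from C1 through O4, C5 and C2 and closes back on C1. C1 is the carbonyl carbon of the lactone, bonded to its doubly bound oxygen and to the ring oxygen O4. C5 carries the methylene group through an exocyclic double bond. C2 is the stereocentre as drawn, and it bears a methyl group and a pyridine ring, attached through the ring carbon opposite the nitrogen. The two breaking bonds lie opposite each other in the ring, leaving two fragments: C1 with O4, and C2 with C5. C1-O4 rises to a double bond, giving carbon dioxide, `O=C=O`. C2-C5 rises to a double bond as well, and C5 then stands between C2 and the methylene carbon with a double bond to each, in the allene `C=C=C(C)c1ccncc1`.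

One level serves throughout, B3LYP-D3(BJ)/def2-SVP, and the energies are electronic; the geometries are those optimised in the gas phase, and a solvent model enters by single-point energies on them; a barrier is counted from the reactant at its lowest located minimum. This step's barrier stands at 46.2 kcal/mol in the gas phase and at 45.0 kcal/mol in a conductor-like polarizable continuum model of toluene; the shift with the change of medium is -1.2 kcal/mol. Looking at all 60 counted steps of this class, a median shift of -1.1 kcal/mol is found, and a span of -1.9 kcal/mol to -0.2 kcal/mol for eight of ten; this step, itself counted, lies within that span. For a further step that belongs to this class, its barrier in the gas phase less 1.1 kcal/mol stands for the one in the conductor-like model of toluene, the margin being 0.9 kcal/mol, the farthest that the span runs from its median; that margin is on the change of medium alone; more than half of the median shift is margin here (0.9 kcal/mol of 1.1 kcal/mol): the direction carries to a further step, the size much less so. Carried out on this step, the rule gives 46.2 kcal/mol less 1.1 kcal/mol, that is 45.1 kcal/mol; computed in the conductor-like model of toluene, the barrier is 45.0 kcal/mol, so that 0.1 kcal/mol lies between the two, inside the margin; the barrier in the gas phase, left as it is, lies 1.2 kcal/mol from the value computed in the conductor-like model of toluene.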